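The bonds to be made and broken go by the atom labels of this reaction: `O=[c:3]1[o:5][c:7](-c2ccccc2)[n:9][n:1]1-c1ccc(Br)cc1>>O=[C:3]=[O:5].Brc1ccc([N-:1][N+:9]#[C:7]c2ccccc2)cc1`. The step drawn here, read from left to right, is a loss of carbon dioxide from a 1,3,4-oxadiazol-2(3H)-one to a nitrile imine. C7-O5 and N1-C3 are the two bonds that break, and no new bond joins atoms that stood apart on the left.

The reactant is a single five-membered ring of two carbons, two nitrogens and one oxygen, with an aryl group on each side of it. C3 is the carbonyl carbon: it bears an oxygen outside the ring and is bonded inside the ring to O5 and N1. O5 links C3 to C7, C7 is double-bonded to N9, and N9 is single-bonded to N1. C7 carries a plain phenyl ring. N1 carries a phenyl ring with bromine para to the nitrogen. The reactant is drawn with no formal charges.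

The right side holds two separate molecules. The first is carbon dioxide, made up of C3, O5 and the carbonyl oxygen, with C3 in the middle. C3-O5 rises to a double bond. The second is the nitrile imine, an open chain of N1, N9 and C7 with an aryl group at each end. C7-N9 rises to a triple bond. N1 bears a formal negative charge and N9 a formal positive charge, and the molecule as a whole is neutral. C7 now has two neighbours, N9 and the phenyl carbon. N1 has two as well, N9 and the carbon of the brominated ring.

Only the level of the energy changes: the geometries are those of B3LYP-D3(BJ)/def2-SVP; reaction energies are differences between the separate, relaxed molecules of the two sides; the comparison is of electronic energies in the gas phase. The reaction energy of this step is 38.3 kcal/mol at B3LYP/def2-SVP, 43.5 kcal/mol at B3LYP-D3(BJ)/def2-SVP; the shift is +5.2 kcal/mol. In this class, with 111 steps counted, the shift has its median at +4.6 kcal/mol; +3.9 kcal/mol to +5.1 kcal/mol holds eight of ten; this step is among those counted and lies over that span. With a further step of this class in hand, its reaction energy at B3LYP/def2-SVP plus 4.6 kcal/mol stands for the one at B3LYP-D3(BJ)/def2-SVP, with a margin of 0.7 kcal/mol, that span's farthest reach from its median; the margin is on the shift between the two levels alone, not on how accurate either level is. This step by the rule: 38.3 kcal/mol plus 4.6 kcal/mol comes to 42.9 kcal/mol, against 43.5 kcal/mol at B3LYP-D3(BJ)/def2-SVP; 0.6 kcal/mol apart, inside the margin; since the margin is the span's longer side, a step beyond the end nearer the median can still lie inside it.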